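What do these two molecules turn into, atom by atom? Start with the groups around the reacting atoms in `Br[C:2]#[N+:8][O-:6].O=C1C=CC(=O)[CH:4]=[C:1]1Br>>O=C1C=CC(=O)[C@H:4]2[C:2](Br)=[N:8][O:6][C@@:1]12Br`: a bromine sits on C2 and another on C1, a hydrogen sits on C4, and C1 and C4 each have a ring carbonyl carbon as a neighbour. The step drawn here, read from left to right, is a 1,3-dipolar cycloaddition of a nitrile oxide to an alkene.

Take the left side molecule by molecule. `[O-:6][N+:8]#[C:2]Br` is bromonitrile oxide, a chain of bromine, C2, N8 and O6, with a triple bond C2-N8, a formal positive charge on N8 and a formal negative charge on O6. `O=C1C=CC(=O)[C:1](Br)=[CH:4]1` is a bromobenzoquinone, a six-membered carbon ring with two carbonyl groups and two carbon-carbon double bonds, one of which is C4-C1.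

The right side is one molecule, `O=C1C=CC(=O)[C@:1]2(Br)[O:6][N:8]=[C:2](Br)[C@H:4]12`. Its new five-membered ring contains C1, C4, C2, N8 and O6, and it shares C1-C4 with the six-membered ring. The new bonds are C2-C4 and O6-C1, and no bond breaks in the drawing. C2-N8 is a double bond on this side, C4-C1 is a single bond, and N8 and O6 carry no formal charge. C1 bears bromine, O6, C4 and a carbonyl carbon, while C4 bears hydrogen, C2, C1 and the other carbonyl carbon.

One set of geometries, optimised at B3LYP-D3(BJ)/def2-SVP, serves both levels; the comparison is of electronic energies in the gas phase; by reaction energy is meant the difference between the separate, relaxed molecules of the two sides. At B3LYP-D3(BJ)/def2-SVP this step's reaction energy is -40.2 kcal/mol; at ωB97M-V/def2-TZVP it is -48.4 kcal/mol: a shift of -8.2 kcal/mol. In this class, with 1,539 steps counted, the median shift is -7.2 kcal/mol and eight of ten fall between -9.6 kcal/mol and -5.8 kcal/mol; this step is among those counted and lies inside that span. For a further step of this class, its reaction energy at B3LYP-D3(BJ)/def2-SVP less 7.2 kcal/mol stands for the one at ωB97M-V/def2-TZVP, with a margin of 2.4 kcal/mol, as far as that span reaches from the median; the margin tells how well the one level can stand in for the other in this class, not how accurate either is. Applied to this step, the rule turns -40.2 kcal/mol into -47.4 kcal/mol (less 7.2 kcal/mol); the calculation at ωB97M-V/def2-TZVP has -48.4 kcal/mol, 1.0 kcal/mol away, inside the margin.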